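`CCOC(=O)[C@]1(C)CC/[C:5](=[O+:4]/[O-:7])[CH2:8]C1`

H8-O7 has to be made and H8-C8 has to be broken in `CCOC(=O)[C@]1(C)CC/[C:5](=[O+:4]/[O-:7])[CH2:8]C1>>CCOC(=O)[C@]1(C)CC[C:5]([O:4][OH:7])=[CH:8]C1`. As drawn, from left to right, this step is a 1,4-shift of a hydrogen from the syn alkyl group of a carbonyl oxide to its end oxygen.

What is the reacting molecule? It is a ring of six carbon atoms. C5, one ring member, is doubly bonded to O4, which bears a formal positive charge, and O4 is singly bonded to O7, which bears a formal negative charge. C8 is the ring methylene next to C5, and H8 is one of its two hydrogens. Across the ring from C5 stands a carbon that carries a methyl group and an ethyl ester group.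

What does the product look like at these atoms? The former H8 now sits on O7, and the chain C5-O4-O7 ends in a hydroperoxide group on C5. The drawing carries no formal charges on this side. C5-O4 drops to a single bond. C8-C5 rises to a double bond, and C8 bears one hydrogen.

Barriers are heights above the reactant at its lowest located minimum; the geometries are those optimised in the gas phase, and a solvent model enters by single-point energies on them; one level serves throughout, B3LYP-D3(BJ)/def2-SVP, and the energies are electronic. In the gas phase this step's barrier is 16.8 kcal/mol; in a conductor-like polarizable continuum model of toluene it is 18.3 kcal/mol: a change of +1.5 kcal/mol. Among the steps counted for the class, 62 in all, the median of the shifts is +1.0 kcal/mol, and +0.5 kcal/mol to +1.6 kcal/mol is the span of eight in ten; this step belongs to those counted and lies within that span. If a further step of this class is in question, to get the barrier in the conductor-like model of toluene, add 1.0 kcal/mol to the one in the gas phase; the margin on that is 0.6 kcal/mol, the farthest that the span runs from its median; such a margin leaves the continuum model's own error aside; at 0.6 kcal/mol the margin is over half of the median's 1.0 kcal/mol: the rule says which way the barrier shifts rather than how far. Taking this step as the case, 16.8 kcal/mol plus 1.0 kcal/mol is 17.8 kcal/mol, while the conductor-like model of toluene gives 18.3 kcal/mol, a distance of 0.5 kcal/mol, inside the margin; had nothing been added, 1.5 kcal/mol would lie between the two.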